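`COCc1cc[c:4]([O:6]/[C:7](C(F)(F)F)=[N:5]/C)cc1`

Take the two bonds to be made and broken, C4-N5 and C4-O6, and hold them against the drawing: `COCc1cc[c:4]([O:6]/[C:7](C(F)(F)F)=[N:5]/C)cc1>>COCc1cc[c:4]([N:5](C)[C:7](C(F)(F)F)=[O:6])cc1`. The step drawn here, read from left to right, is a Chapman rearrangement.

What stands on the left? An aryl imidate. C7 carries a trifluoromethyl group, a single bond to O6 and a double bond to N5, and N5 carries a methyl group. O6 links C7 to C4, a carbon of a benzene ring, and a methoxymethyl group sits para to C4 on that six-membered ring. What sits around C4 itself? Its two neighbours in the ring are carbons that each bear a hydrogen, and its third partner is the heteroatom. And on the right? An amide: N5 holds three single bonds, to its methyl group, to C7 and to C4, and O6 is a carbonyl oxygen with C7 as its one neighbour. How do you get from one side to the other? C4-N5 forms and C4-O6 breaks, and C4 passes from one end of the three-atom chain O6, C7, N5 to the other end. Within that chain, O6-C7 rises to a double bond and C7-N5 drops to a single bond.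

One level serves throughout, B3LYP-D3(BJ)/def2-SVP, and the energies are electronic; as its zero a barrier has the reactant at its lowest located minimum; a solvent model enters by single points alone, on the geometries optimised in the gas phase. In the gas phase this step's barrier is 43.8 kcal/mol; in a conductor-like polarizable continuum model of toluene it is 42.8 kcal/mol; the shift with the change of medium is -1.0 kcal/mol. Looking at all 151 counted steps of this class, the shifts centre on a median of -1.1 kcal/mol, with eight of ten inside -1.9 kcal/mol to -0.6 kcal/mol; this step is one of the counted; it lies within that span. Where a further step of this class comes in, the barrier in the conductor-like model of toluene is estimated as the one in the gas phase less 1.1 kcal/mol, in most cases within 0.8 kcal/mol (so far does the span reach from its median); the margin tells how well the one medium's barrier can stand in for the other's, nothing on the continuum model's accuracy; more than half of the median shift is margin here (0.8 kcal/mol of 1.1 kcal/mol): the direction carries to a further step, the size much less so. For the step at hand, 43.8 kcal/mol less 1.1 kcal/mol gives 42.7 kcal/mol; the calculation in the conductor-like model of toluene gives 42.8 kcal/mol, and that leaves 0.1 kcal/mol, inside the margin; without the 1.1 kcal/mol of the rule the gap is 1.0 kcal/mol.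

How often such an estimate holds was counted on some computed cases of the class; for further cases it may hold less often.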